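Look at the two structures with me, `C/[CH:7]=[C:5](\O)[CH:8](C)[CH:9]=O` going to `C/[CH:8]=[C:5](/O)[CH:7](C)[CH:9]=O`, and start where the forecaster started. The forecaster thought at once of a formyl group walking across an enol. You can read that off the drawing yourself. The aldehyde carbon C9 sits on C8 in the reactant and on C7 in the product. Between C7 and C8 stands C5, the carbon that bears the hydroxyl group. The bond C9-C8 breaks and the bond C7-C9 forms. Meanwhile C7-C5 drops to a single bond, and C5-C8 rises to a double bond. The bonds to hydrogen and to oxygen stay as they are drawn. The reacting atoms C7, C5, C8 and C9 make a ring of four at the transition state.

What did the forecaster make of that ring? The forecaster pictured C9 bridging the two ends of the three-carbon unit, and it expected both partial bonds to C9 to be stretched beyond an ordinary single bond. The forecaster reasoned that a shift over so short a span should be costly. It thought that the hydroxyl group on C5 and the carbonyl group on C9 could lend the migration some polar character, so the cost should come down somewhat. The barrier was still expected to be high.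

And where along the path would the saddle point lie? The forecaster argued that reactant and product should differ hardly at all in energy, since each was thought to be the same kind of enol with the same groups around it. The forecaster concluded that the transition state should therefore be central. It expected the forming bond to be the longer of the two.

Now to the optimised structures, geometry before energy. How long is the bond that is being made? At the saddle point you meet C7-C9 at 2.00 Å at the transition state, against C7-C9 at 1.52 Å at the product end of the path. The blind forecast of 2.15 Å for C7-C9 at the transition state was 0.15 Å too long, which counts as a hit. And the bond that is being given up? It starts as C9-C8 at 1.52 Å at the reactant end of the path, and the saddle point has C9-C8 at 2.00 Å at the transition state. On this second distance, the forecast of 2.10 Å for C9-C8 was 0.10 Å too long, which counts as a hit.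

Lengths tell you where the atoms are; you also want to know how much bonding is left. A word on terms: by bond order is meant the Wiberg bond order in the IAO basis, by charge the IAO charge, at B3LYP-D3(BJ)/def2-SVP. The ring then holds C7-C9 with a bond order of 0.47 at the transition state and C9-C8 with a bond order of 0.48. Along the three-carbon backbone the calculation finds C5-C8 with a bond order of 1.20 and C7-C5 with a bond order of 1.23. How far along is each bond to C9? C7-C9 stands at 49% of its change in bond order, and C9-C8 stands at 52% of its change in bond order. The motion across the saddle point carries a single imaginary frequency of 768i cm-1, and in it C9-C8 makes up 53% of the stretching of the two forming and breaking bonds in the imaginary mode. Concerning the place of the saddle point on the path, the blind forecast that the transition state would be central holds: this is a central transition state.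

That leaves the energies, and you need the convention for them: unless something else is named, an energy here is an electronic energy at M06-2X/def2-TZVP on geometries from B3LYP-D3(BJ)/def2-SVP in the gas phase, and a barrier is counted from the minimum at the reactant end of the path. The two ends of the path are separated by a reaction energy of 0.2 kcal/mol in electronic energy between the minima at the two ends of the path at M06-2X/def2-TZVP//B3LYP-D3(BJ)/def2-SVP in the gas phase. How high is the climb between them? On the geometries optimised at B3LYP-D3(BJ)/def2-SVP, the saddle point's and those of the minima on both sides, the barrier in electronic energy above the minimum at the reactant end of the path in the gas phase comes to 49.9 kcal/mol at B3LYP-D3(BJ)/def2-SVP, 52.7 kcal/mol at ωB97M-V/def2-TZVP and 51.5 kcal/mol at M06-2X/def2-TZVP. For that height, the blind forecast of 42.0 kcal/mol for the barrier in electronic energy above the minimum at the reactant end of the path at M06-2X/def2-TZVP//B3LYP-D3(BJ)/def2-SVP in the gas phase was 9.5 kcal/mol too low.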